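Which bonds have to be made and broken in this step: `CCC(=O)[C:1](/[CH:6]=[CH:5]\[CH:8]=[CH:7]\C)=[C:4]=O>>CCC(=O)[C:1]1=[CH:6][CH:5]=[CH:8][C@@H:7](C)[C:4]1=O`?

The step drawn here, read from left to right, is a six-electron ring closure of a dienylketene to a cyclohexa-2,4-dienone.

The bond to be made is C4-C7, a new single bond between the ketene carbon C4 and the chain end C7, and the drawing has no bond that breaks outright. On the left stands an open-chain molecule. Its C4 carries the ketene oxygen and is double-bonded to C1, while C1 bears a propanoyl group and the diene chain running through C6, C5 and C8 to C7. C7 carries one hydrogen and a methyl group. On the right stands a six-membered ring made of C1, C6, C5, C8, C7 and C4, a cyclic ketone with its carbonyl carbon at C4. C4-C1 drops to a single bond. C1-C6 rises to a double bond, and C6-C5 drops to a single bond. C5-C8 rises to a double bond, and C8-C7 drops to a single bond. In the product, C4 has C1 and C7 as its ring neighbours. The propanoyl group stands on C1, and C7 is a saturated ring carbon with its hydrogen and methyl group, drawn with a defined configuration.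

All energies are electronic energies in the gas phase; one set of geometries, optimised at B3LYP-D3(BJ)/def2-SVP, serves both levels; a reaction energy is the difference between the reactant and the product, each at its lowest located minimum.

This step's reaction energy is -20.7 kcal/mol at B3LYP-D3(BJ)/def2-SVP and -16.5 kcal/mol at B3LYP-D3(BJ)/def2-TZVP, a shift of +4.2 kcal/mol.

In this class, with 127 steps counted, shifts run from +2.5 kcal/mol to +4.2 kcal/mol in eight cases of ten, with a median of +3.3 kcal/mol; among those counted, this step lies at the upper end of that span.

With a further step of this class in hand, the reaction energy at B3LYP-D3(BJ)/def2-TZVP is estimated as the one at B3LYP-D3(BJ)/def2-SVP plus 3.3 kcal/mol, with a margin of 0.9 kcal/mol, as far as that span reaches from the median; such a margin covers the move from one level to the other and says nothing of the error left at the second.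

This step by the rule: -20.7 kcal/mol plus 3.3 kcal/mol comes to -17.4 kcal/mol; the value computed at B3LYP-D3(BJ)/def2-TZVP is -16.5 kcal/mol; 0.9 kcal/mol apart, inside the margin.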